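Which bonds are made and broken in the step `O=C(C(F)(F)F)[C@H:1]1[CH:5]=[CH:7][CH2:6][CH:4]=[CH:2]1>>O=C(C(F)(F)F)[c:1]1[cH:5][cH:7][cH:6][cH:4][cH:2]1.[H][H]`, and what sits at the atoms that carry them? As drawn, from left to right, this step is a loss of dihydrogen from a cyclohexa-1,4-diene to an arene. H1-H6 forms, while H1-C1 and C6-H6 break. Both hydrogens of the new molecule start on ring carbons. The reactant is a trifluoromethyl ketone with a six-membered carbon ring on its carbonyl carbon. C1 and C6 are the two saturated carbons of that ring, joined through C5 and C7 on one side and through C2 and C4 on the other. C1 carries H1 and the carbonyl carbon of the trifluoroacetyl group; C6 carries H6 and one further hydrogen. The ring double bonds are drawn at C5-C7 and C4-C2. C1-C5, C1-C2, C7-C6 and C6-C4, each drawn single in the reactant, gain double-bond character. C5-C7 and C4-C2 end as bonds of the arene ring. In the product, C1 bears the trifluoroacetyl group and no hydrogen, and C6 bears one hydrogen. The ketone now joins a phenyl ring to the trifluoromethyl group, and dihydrogen stands apart from it. Every barrier here is an electronic energy at B3LYP-D3(BJ)/def2-SVP; the structures are the gas-phase ones throughout, and a solvent model is laid on them in single-point calculations; each barrier stands above the reactant at its lowest located minimum. The barrier of this step is 43.8 kcal/mol in the gas phase, 44.0 kcal/mol in a conductor-like polarizable continuum model of acetonitrile, a shift of +0.2 kcal/mol with the change of medium. In the class as counted, 117 steps, the barrier shifts by a median of -0.3 kcal/mol, in eight of ten steps by -0.5 kcal/mol to -0.1 kcal/mol; this step, itself counted, lies above that span. When a further step of the class is taken up, the class's rule gives that step's barrier in the conductor-like model of acetonitrile as the one in the gas phase less 0.3 kcal/mol; the margin on that is 0.2 kcal/mol, the farthest that the span runs from its median; no error of a continuum model is in that margin, only the spread of the shift; at 0.2 kcal/mol the margin is over half of the median's 0.3 kcal/mol: the rule says which way the barrier shifts rather than how far. Carried out on this step, the rule gives 43.8 kcal/mol less 0.3 kcal/mol, that is 43.5 kcal/mol, beside 44.0 kcal/mol computed in the conductor-like model of acetonitrile; the gap, 0.5 kcal/mol, lies outside the margin; the barrier in the gas phase, left as it is, lies 0.2 kcal/mol from the value computed in the conductor-like model of acetonitrile: nearer than the rule's estimate.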